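`[CH2:7]=[CH:8][CH2:2][CH2:3][CH:5]=[CH2:6]`

Six carbon atoms carry every change in this step, and at the saddle point these reacting atoms form a ring of six in a chair shape. Going round, the ring runs C7, C8, C2, C3, C5, C6.

What happens along that ring? The labelled reaction is `[CH2:7]=[CH:8][CH2:2][CH2:3][CH:5]=[CH2:6]>>[CH2:7]([CH:8]=[CH2:2])[CH2:6][CH:5]=[CH2:3]`. In the reactant `[CH2:7]=[CH:8][CH2:2][CH2:3][CH:5]=[CH2:6]` the two vinyl groups are joined through the C2-C3 single bond. C7-C6 forms between the two methylene ends, and C2-C3 breaks. C8-C2 rises to a double bond and C3-C5 rises to a double bond. C7-C8 drops to a single bond, and C5-C6 drops to a single bond as well.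

What comes out? Without its labels the product is `C=CCCC=C`, the same molecule as the reactant `C=CCCC=C`; only the labels tell the two sides apart.

Where do the structures come from? The saddle point and the minima on both sides were optimised at B3LYP-D3(BJ)/def2-SVP, and every other level named below is a single point on those structures. As for the convention of the energies, the level is B3LYP-D3(BJ)/def2-SVP in the gas phase and the energies are given in electronic energy, unless something else is named; a barrier is counted from the reactant at its lowest located minimum.

What does a change of level do to the height of this saddle point? Keeping the basis set of the geometries as it is, going from B3LYP-D3(BJ)/def2-SVP to ωB97M-V/def2-SVP//B3LYP-D3(BJ)/def2-SVP, in electronic energy in the gas phase, raises the barrier, counted from the reactant at its lowest located minimum, by 5.8 kcal/mol.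

And with the other basis set? Here going from B3LYP-D3(BJ)/def2-SVP to ωB97M-V/def2-TZVP//B3LYP-D3(BJ)/def2-SVP, in electronic energy in the gas phase, raises the barrier, counted from the reactant at its lowest located minimum, by 5.3 kcal/mol.

How high, then, is the barrier at each of the three levels? According to the calculation, the barrier in electronic energy above the reactant at its lowest located minimum in the gas phase, always with the saddle point and the minima on both sides as optimised at B3LYP-D3(BJ)/def2-SVP, comes to 32.6 kcal/mol at B3LYP-D3(BJ)/def2-SVP, 38.4 kcal/mol at ωB97M-V/def2-SVP and 37.9 kcal/mol at ωB97M-V/def2-TZVP.

What is the balance between the two sides, given that they are the same molecule? At the level of the geometries the computed result is a reaction energy in electronic energy between the separate, relaxed molecules of the two sides at B3LYP-D3(BJ)/def2-SVP in the gas phase that comes to 0.0 kcal/mol.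

The second level yields a reaction energy in electronic energy between the separate, relaxed molecules of the two sides at ωB97M-V/def2-SVP//B3LYP-D3(BJ)/def2-SVP in the gas phase that comes to 0.0 kcal/mol.

For the third level the calculation has a reaction energy in electronic energy between the separate, relaxed molecules of the two sides at ωB97M-V/def2-TZVP//B3LYP-D3(BJ)/def2-SVP in the gas phase that comes to 0.0 kcal/mol.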